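In `C/[N+:6]([CH2-:4])=[CH:1]/C#N.CO[CH:3]=[CH2:5]>>CO[C@H:3]1[CH2:4][N:6](C)[C@H:1](C#N)[CH2:5]1`, the drawing already says a good deal about the atoms that react. The three-atom partner is an azomethine ylide: N6 carries a methyl group and the formal positive charge, C4 is a methylene end with the formal negative charge, and C1 carries one hydrogen and the cyano group. The two-atom partner is methyl vinyl ether: C3 carries one hydrogen and the methoxy group, and C5 is a bare methylene end. Each partner thus has one substituted end and one end with hydrogen alone.

The product as drawn tells how these ends pair up. C1 is joined to C5 and C4 to C3 in a saturated five-membered ring, whose atoms run N6, C1, C5, C3, C4 and back to N6. The cyano-bearing carbon has therefore met the methylene end of the ether, and the methoxy-bearing carbon has met the methylene end of the ylide. C5 stands between C1 and C3 in the ring, and C4 stands between C3 and N6. In the step C1-C5 forms, C4-C3 forms, and C5-C3 and C1-N6 each drop to a single bond. No atom leaves, and every atom of both partners remains in the product. N6 ends as a neutral ring nitrogen that still bears its methyl group. C1 and C3 each carry four different substituents in the product, and the drawing assigns both as stereocentres. The saddle point of the step has the endo shape.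

No structure was relaxed in a solvent: each number there rests on single points at the gas-phase geometries and is set against the gas phase; energies are electronic, at B3LYP-D3(BJ)/def2-SVP, the barrier counted from the complex of the two partners; 0.5 kcal/mol or less counts as about the same.

For this step the calculation arrives at a barrier of 8.7 kcal/mol in the gas phase.

The cyano group stays on C1 and the methoxy group stays on C3 throughout the step.

Acetonitrile raises the barrier by 1.6 kcal/mol in the conductor-like model and raises it by 1.8 kcal/mol in SMD.

Toluene raises the barrier by 0.8 kcal/mol in the conductor-like model and raises it by 0.9 kcal/mol in SMD.

Acetonitrile leaves the barrier 0.8 kcal/mol above where toluene leaves it, both in the conductor-like model.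

By charge is meant the IAO charge.

The labelled atoms are C1, N6 and C4 of the ylide and C3 and C5 of the ether, and at them C1-C5 forms, C4-C3 forms and C5-C3 and C1-N6 each drop to a single bond.

The labelled atoms bear 0.22 e less charge, whatever its sign, at the transition state than at the reactant end of the path.

In every 100 steps computed alike whose labelled atoms bear over 0.10 e less charge, signs aside, at the transition state, acetonitrile in the conductor-like model lowers the barrier in 31, raises it in 33 and leaves it about the same in 36: this step belongs to the 33 with the higher barrier; in SMD acetonitrile raises this step's barrier.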